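Student: What does this step do to its two molecules, and what margin should I keep on the barrier of a further step of its class?

Tutor: Begin with the groups at the reacting atoms in `CO[C:1]#[CH:9].N#CCO[BH:7]OCC#N>>CO[C:1](=[CH2:9])[B:7](OCC#N)OCC#N`. The alkyne is methoxyacetylene: C1 carries a methoxy group through its oxygen, and C9, at the other end of the triple bond, carries one hydrogen. The borane has H7 on B7, and B7 also carries two cyanomethoxy groups, each joined through oxygen. The step drawn here, read from left to right, is a hydroboration of an alkyne by a free monomeric borane, boron and hydrogen adding to one side over four centres. Two bonds form: C1-B7, on the carbon with the methoxy group, and C9-H7 at the other alkyne carbon. One bond breaks, B7-H7. The triple bond C1-C9 drops to a double bond. The product `[CH2:9]=[C:1](OC)[B:7](OCC#N)OCC#N` has boron and the methoxy group on the one carbon C1, and C9 is now a methylene end, with the former H7 and its original hydrogen. Measured from the separated molecules, the two barriers share one level, B3LYP-D3(BJ)/def2-SVP in the gas phase, which also gave geometries and harmonic frequencies; in this class two molecules meet at the saddle point. To the electronic barrier is added the change in zero-point energy, the energy that a molecule's vibrations keep even at absolute zero. +0.3 kcal/mol: that is the correction of this step, whose barrier is 22.0 kcal/mol in electronic energy and 22.3 kcal/mol with zero-point energy. In the 76 steps counted for this class the median correction is +1.8 kcal/mol, four in five from +0.1 kcal/mol to +2.2 kcal/mol; this step's correction lies inside that range. A margin of 1.7 kcal/mol around the electronic barrier plus 1.8 kcal/mol took in at least four in five of these steps: keep it for a further step. Applied here the rule yields 23.8 kcal/mol, the calculation 22.3 kcal/mol; that leaves 1.5 kcal/mol, which is inside the margin.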